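`O=[C:5]=[CH:9]F.CCC[CH:4]=[O:6]`

Fluorine and a hydrogen sit on C9, and a propyl chain and a hydrogen sit on C4, in the reaction `O=[C:5]=[CH:9]F.CCC[CH:4]=[O:6]>>CCC[C@H:4]1[C@H:9](F)[C:5](=O)[O:6]1`. The step drawn here, read from left to right, is a [2+2] cycloaddition of a ketene with a carbonyl compound to a beta-lactone. The left-hand molecule is fluoroketene, `O=[C:5]=[CH:9]F`. Its carbon C5 stands between C9 and an oxygen that bears no label, with a double bond to each neighbour, and C5 carries no further group. The right-hand molecule is butanal, `CCC[CH:4]=[O:6]`, an aldehyde of four carbons. Its carbonyl carbon C4 holds a double bond to O6, and the propyl chain attached at C4 is an unbranched run of three carbons. O6 carries no further group. Two bonds form between the molecules. C9-C4 is a new bond between the fluorine-bearing carbon of the ketene and the carbonyl carbon of the aldehyde. C5-O6 is a new bond between the carbonyl carbon of the ketene and the oxygen of the aldehyde. C9-C5 drops to a single bond, and C4-O6 drops to a single bond. The double bond from C5 to the unlabelled oxygen stands in both the reactant and the product. The product, `CCC[C@@H:4]1[O:6][C:5](=O)[C@H:9]1F`, holds a new four-membered ring of C4, C9, C5 and O6. In it C4 bears the propyl chain and a hydrogen, C9 bears the fluorine and a hydrogen, C5 bears the exocyclic carbonyl oxygen, and O6 links C4 to C5. C4 and C9 are stereocentres, each drawn with a defined configuration. On geometries from B3LYP-D3(BJ)/def2-SVP throughout: electronic energies in the gas phase, with barriers from the separated molecules. 12.5 kcal/mol at B3LYP/def2-SVP, 8.3 kcal/mol at B3LYP-D3(BJ)/def2-SVP: this step's barrier moves by -4.2 kcal/mol between the two. The 357 steps of its class computed alike show -5.8 kcal/mol in the median for that change, eight of ten between -7.6 kcal/mol and -4.4 kcal/mol: this step lies over the upper end of that span. The barrier at B3LYP/def2-SVP with the class's median added came within 1.8 kcal/mol of the barrier at B3LYP-D3(BJ)/def2-SVP in eight of ten or more of these steps: allow for as much on a next step of the class. For this step the sum is 6.7 kcal/mol and the barrier at B3LYP-D3(BJ)/def2-SVP 8.3 kcal/mol: 1.6 kcal/mol apart, within the allowance.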